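The forecaster's first thought on seeing the structures is that two hydrogens would leave as a pair through a cramped four-membered arrangement. Let us put the reaction on the board: `C/C(N)=C\N[CH:9](C)[OH:3]>>C/C(N)=C\N[C:9](C)=[O:3].[H][H]`. We can read off the drawing what has to happen. C9 carries a methyl group, a nitrogen, the hydroxyl oxygen O3 and the hydrogen H9. C9-H9 breaks, O3-H3 breaks, H3-H9 forms, and C9-O3 rises to a double bond. The reacting atoms are H9, C9, O3 and H3, and they make up a ring of four atoms at the saddle point.

Now the reasoning without numbers. The forecaster pictured H9 leaving with hydride character and H3 leaving as a proton. It reasoned that the rectangular meeting of the two hydrogens would give poor overlap, so that the barrier should be very costly from the outset. The forecaster argued that the nitrogen next to C9 could feed its lone pair toward the carbon as H9 departs, and that the methyl group would add some further donation. The forecaster thought that the oxygen would take up its developing negative charge in the growing carbonyl. These helpers were expected to trim the cost, but the forecaster concluded that the four-centre geometry would keep the barrier high. On the geometry, the forecaster judged the hydride-like transfer to be the harder part, so it expected the carbon-hydrogen bond to be stretched substantially. The oxygen-hydrogen bond was expected to stretch by a smaller absolute amount. From that balance the forecaster inferred that the transition state would be central.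

We turn to the optimised structures, bond by bond. We begin at the carbon end of the ring, where the starting minimum has a C9-H9 distance of 1.11 Å at the reactant end of the path. At the saddle point the same pair of atoms shows a C9-H9 distance of 2.03 Å at the transition state. For this bond, the forecast of 1.50 Å for C9-H9 is 0.53 Å shorter than the calculated value.

The hydroxyl end comes next. In the reactant we find an O3-H3 distance of 0.97 Å at the reactant end of the path, and the saddle point has an O3-H3 distance of 1.09 Å at the transition state. The forecast of 1.30 Å for O3-H3 is 0.21 Å longer than the calculated value.

The two hydrogens themselves stand at an H3-H9 distance of 1.31 Å, and the finished molecule of dihydrogen has an H3-H9 distance of 0.76 Å at the product end of the path.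

How far has each bond come in electronic terms? A word on definitions: by bond order is meant the Wiberg bond order in the IAO basis, by charge the IAO charge, at B3LYP-D3(BJ)/def2-SVP. With that settled, C9-H9 stands at 81% of its change in bond order at the transition state, while O3-H3 stands at 41% of its change in bond order. For the new bond, H3-H9 stands at 28% of its change in bond order. As for the sequence, along the path O3-H3 lags behind C9-H9, and along the path C9-H9 changes before H3-H9. Then the mean: on average the three forming and breaking bonds stand at 50% of their change in bond order at the transition state. Regarding the place of the saddle point between the two ends, the blind forecast that the transition state would be central holds: this is a central transition state.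

What remains is the height of the climb. Our convention for the energies: what follows is electronic energy at ωB97M-V/def2-TZVP on geometries from B3LYP-D3(BJ)/def2-SVP in the gas phase wherever nothing else is named, with each barrier counted from the minimum at the reactant end of the path. The geometry level itself yields a barrier of 64.2 kcal/mol in electronic energy above the minimum at the reactant end of the path at B3LYP-D3(BJ)/def2-SVP in the gas phase. A second functional on the same structures returns a barrier of 71.6 kcal/mol in electronic energy above the minimum at the reactant end of the path at M06-2X/def2-TZVP//B3LYP-D3(BJ)/def2-SVP in the gas phase. Our reference level puts the saddle point at a barrier of 68.9 kcal/mol in electronic energy above the minimum at the reactant end of the path at ωB97M-V/def2-TZVP//B3LYP-D3(BJ)/def2-SVP in the gas phase. On that number, the blind forecast of 75.0 kcal/mol for the barrier in electronic energy above the minimum at the reactant end of the path at ωB97M-V/def2-TZVP//B3LYP-D3(BJ)/def2-SVP in the gas phase lies 6.1 kcal/mol over the calculated value.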